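The bonds to watch are the ones between the labelled atoms of this step: `C[Si](C)(C)C[C@H:1]1[CH:4]=[C:9](C)[O:2]1>>C[Si](C)(C)C/[CH:1]=[CH:4]/[C:9](C)=[O:2]`. Going from left to right, O2-C1 breaks. O2-C9 rises to a double bond, C4-C1 rises to a double bond, and C9-C4 drops to a single bond. On the left I read a four-membered ring of C1, C4, C9 and O2, with a methyl group on C9 and a trimethylsilylmethyl group on C1. On the right the ring is gone: an open chain, with the methyl group and the oxygen on C9 at one end, the silicon group at the other, and a trans double bond between C1 and C4.

The step drawn here, read from left to right, is a four-electron ring opening of a 2H-oxete.

Two things are open for someone who wants to make or keep this four-membered ring. What does it cost to reach the saddle point? And how much of that figure depends on the level I read it at?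

The saddle point and the minima on both sides were optimised at B3LYP-D3(BJ)/def2-SVP, and M06-2X/6-311+G(d,p) and PBE0-D3(BJ)/def2-TZVP are single points on those same geometries. A word on the convention: energies are given in electronic energy at B3LYP-D3(BJ)/def2-SVP in the gas phase, unless something else is named, and a barrier is counted from the reactant at its lowest located minimum.

What happens to the barrier when I swap levels on those geometries? In electronic energy in the gas phase, the change from B3LYP-D3(BJ)/def2-SVP to M06-2X/6-311+G(d,p)//B3LYP-D3(BJ)/def2-SVP raises the barrier, counted from the reactant at its lowest located minimum, by 4.6 kcal/mol. And with the other single-point level? In electronic energy in the gas phase, the change from B3LYP-D3(BJ)/def2-SVP to PBE0-D3(BJ)/def2-TZVP//B3LYP-D3(BJ)/def2-SVP raises the barrier, counted from the reactant at its lowest located minimum, by 2.0 kcal/mol.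

Now the barriers themselves, with the geometry's own level in front and the other two in the same order as above. The step carries a 16.0 kcal/mol barrier in electronic energy above the reactant at its lowest located minimum at B3LYP-D3(BJ)/def2-SVP in the gas phase. Next comes a 20.6 kcal/mol barrier in electronic energy above the reactant at its lowest located minimum at M06-2X/6-311+G(d,p)//B3LYP-D3(BJ)/def2-SVP in the gas phase. The third figure is an 18.0 kcal/mol barrier in electronic energy above the reactant at its lowest located minimum at PBE0-D3(BJ)/def2-TZVP//B3LYP-D3(BJ)/def2-SVP in the gas phase.

What about the energy of the whole step, from the ring on the left to the open chain on the right? The calculation starts with a -28.7 kcal/mol reaction energy in electronic energy between the separate, relaxed molecules of the two sides at B3LYP-D3(BJ)/def2-SVP in the gas phase. Next comes a -26.2 kcal/mol reaction energy in electronic energy between the separate, relaxed molecules of the two sides at M06-2X/6-311+G(d,p)//B3LYP-D3(BJ)/def2-SVP in the gas phase. The third figure is a -25.4 kcal/mol reaction energy in electronic energy between the separate, relaxed molecules of the two sides at PBE0-D3(BJ)/def2-TZVP//B3LYP-D3(BJ)/def2-SVP in the gas phase.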